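The groups at the reacting atoms can be read off the reaction as drawn: `[CH:4]#[N+:2][S-:9].COC[C:5]1=[CH:6]CCC1>>COC[C@:5]12CCC[C@H:6]1[CH:4]=[N:2][S:9]2`. As drawn, from left to right, this step is a 1,3-dipolar cycloaddition of a nitrile sulfide to an alkene. In the nitrile sulfide, C4 carries one hydrogen and a triple bond to N2. N2 bears a formal positive charge and is bonded to S9, which bears a formal negative charge and has no other substituent. The alkene is a cyclopentene with its double bond between C5 and C6. C5 bears a methoxymethyl group and a ring methylene, whereas C6 bears one hydrogen and a ring methylene. Two bonds form: C4-C6 joins the carbon end of the nitrile sulfide to the alkene carbon with the hydrogen, and S9-C5 joins the sulfur end to the alkene carbon with the methoxymethyl group. C6-C5 drops to a single bond. C4-N2 is drawn triple in the reactant and double in the product, where N2 and S9 bear no formal charge. The new five-membered ring consists of C4, N2, S9, C5 and C6, and it shares C5 and C6 with the carbocycle. Both C5 and C6 are stereocentres as drawn. Barriers are heights above the separated molecules; no structure was relaxed in a solvent model: each such model acts on the gas-phase geometries as they are; the level is B3LYP-D3(BJ)/def2-SVP throughout, and the kind of energy is electronic. This step has a barrier of 3.4 kcal/mol in the gas phase and one of 5.5 kcal/mol in a conductor-like polarizable continuum model of acetonitrile: the change of medium shifts the barrier by +2.1 kcal/mol. In the class as counted, 570 steps, the shifts centre on a median of +2.6 kcal/mol, with eight of ten inside +1.7 kcal/mol to +4.4 kcal/mol; this step, itself counted, lies within that span. Turning to a further step of this class, the barrier in the gas phase plus 2.6 kcal/mol serves as the estimate of the one in the conductor-like model of acetonitrile; the margin that goes with the estimate is 1.8 kcal/mol, the farthest that the span runs from its median; the margin is as wide as the shift scatters in the class and says nothing of a model's accuracy; at 1.8 kcal/mol the margin is over half of the median's 2.6 kcal/mol: the rule says which way the barrier shifts rather than how far. Carried out on this step, the rule gives 3.4 kcal/mol plus 2.6 kcal/mol, that is 6.0 kcal/mol, and the calculation in the conductor-like model of acetonitrile has 5.5 kcal/mol; the two lie 0.5 kcal/mol apart, inside the margin; without the 2.6 kcal/mol of the rule the gap is 2.1 kcal/mol.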